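The problem as it is set. Take the step `C=C[C:8](N[CH2:1][CH2:5][CH3:6])=[O:2]>>C=C[C:8]1([OH:2])N[CH2:1]1.[CH2:6]=[CH2:5]`. How high is the barrier, and how long are the four forming and breaking bonds C1-C8, O2-H6, C1-C5 and C6-H6 at the transition state? The convention for the answer: barriers are counted from the reactant as the data set optimised it on its own; unless something else is named they are given in electronic energy, in the gas phase, at B3LYP-D3/TZVP. The energies are the RGD1 data set's own, at B3LYP-D3/TZVP; the set assigned the saddle point to this reaction with a trained classifier and reports no path followed from it at a DFT level; bond orders and charges are ours, at B3LYP-D3(BJ)/def2-SVP on the data set's geometries.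

I read the structures. The reactant `C=C[C:8](=[O:2])N[CH2:1][CH2:5][CH3:6]` is an amide with a vinyl group on the carbonyl carbon C8 and a propyl chain on nitrogen. The chain runs from nitrogen to C1, then C5, then C6, and H6 is one hydrogen on C6. The products are `C=CC1(O)CN1` and `C=C`.

Which bonds change? C1-C5 breaks. C6-H6 breaks. C1-C8 forms. O2-H6 forms. C5-C6 rises to a double bond, and that pair of carbons is the ethene. C8-O2 drops to a single bond, and O2 carries the former H6 as a hydroxyl group. C8, nitrogen and C1 now make a ring of three atoms.

What kind of transition state? I count the reacting atoms round: C8, O2, H6, C6, C5, C1, and back to C8. That is a ring of six atoms.

How high should it be? The forecaster reasoned that the two breaking bonds are strong and that no neighbouring group weakens them. It reasoned that the small-ring product would be costly to make. It thought that the amide's stabilisation would be destroyed, and that the new pi bond of ethene would not compensate. The forecaster expected a barrier above those of ordinary pericyclic steps.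

For this case the calculation gives a barrier of 109.1 kcal/mol in electronic energy at B3LYP-D3/TZVP in the gas phase (above the reactant as the data set optimised it on its own). On that number, the blind forecast of 75.0 kcal/mol for the barrier in electronic energy at B3LYP-D3/TZVP in the gas phase (above the reactant as the data set optimised it on its own) came out 34.1 kcal/mol too low. I also want the two sides set against each other, and the calculation gives a reaction energy of 65.4 kcal/mol in electronic energy at B3LYP-D3/TZVP in the gas phase (between the molecules of the two sides, each as the data set optimised it on its own). For the back reaction it gives a reverse barrier of 43.8 kcal/mol in electronic energy at B3LYP-D3/TZVP in the gas phase (above the separate products, each as the data set optimised it on its own).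

Now the geometry. The forecaster pictured C1 as standing roughly between its old partner and its new one. It expected the breaking carbon-carbon bond to be stretched but not severed, and it expected the forming one to be of like length.

At the saddle point the calculation gives a C1-C8 distance of 1.84 Å at the transition state and a C1-C5 distance of 2.35 Å. For the forming bond, the forecast of 2.10 Å for C1-C8 came out 0.26 Å too long. For the breaking bond, the forecast of 2.12 Å for C1-C5 came out 0.23 Å too short.

What about the hydrogen? The calculation places H6 with an O2-H6 distance of 1.28 Å and a C6-H6 distance of 1.31 Å.

How far has each bond come? I need a measure, and here the bond orders are of Wiberg's kind, in the IAO basis and the charges are IAO charges, at B3LYP-D3(BJ)/def2-SVP on the data set's geometries. On the carbon pair: C1-C8 has made 54% of its change in bond order at the transition state, and C1-C5 has made 64% of its change in bond order. On the hydrogen pair: C6-H6 and O2-H6 are about equally far along at the transition state. Over all four, on average the four forming and breaking bonds stand at 53% of their change in bond order at the transition state, and the transition state is central.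

In short: a barrier of 109.1 kcal/mol in electronic energy at B3LYP-D3/TZVP in the gas phase (above the reactant as the data set optimised it on its own); C1-C8 at 1.84 Å and O2-H6 at 1.28 Å and C1-C5 at 2.35 Å and C6-H6 at 1.31 Å at the transition state.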